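The ring to watch in `c1ccc([C@@H:7]([CH:1]=[CH2:9])[O:2][C:6]#[N:3])nc1>>c1ccc(/[CH:7]=[CH:1]\[CH2:9][N:3]=[C:6]=[O:2])nc1` is the one that the reacting atoms form at the saddle point: six atoms, running C7, C1, C9, N3, C6, O2 and back to C7. Left of the arrow stands an allylic cyanate. C7 is a stereocentre that carries one hydrogen, the oxygen O2, a vinyl group made up of C1 and C9, and a pyridine ring, attached through the ring carbon next to the ring nitrogen. O2 is joined to C6, and C6 is joined by a triple bond to the terminal nitrogen N3. Right of the arrow stands an isocyanate. N3 is now bonded to the methylene carbon C9, and C6 lies between N3 and O2 with a double bond to each. C9 is attached to an alkene whose far carbon, C7, bears the pyridine ring. As drawn, the pyridine ring and C9 stand cis across that alkene, and C7 is no stereocentre here.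

As drawn, from left to right, this step is a [3,3]-sigmatropic rearrangement of an allylic cyanate or thiocyanate to an isocyanate or isothiocyanate.

Now take the six atoms bond by bond. One bond forms and one breaks, and the other four bonds of the ring change order. N3-C9 forms, joining the terminal nitrogen to the methylene end of the vinyl group. O2-C7 breaks, cutting the cyanate oxygen from the carbon that bears the pyridine ring. C7-C1 rises to a double bond and C1-C9 drops to a single bond, which shifts the alkene one carbon along the chain, toward the pyridine ring. C6-O2 rises to a double bond and N3-C6 drops to a double bond, which turns the cyanate group into the isocyanate group.

What do the reacting atoms carry beyond these bonds? The one substituent of any size is the pyridine ring, directly on C7, and it stays on C7 from start to finish. Its nitrogen stands outside the ring of reacting atoms, two bonds away from C7. C1 carries one hydrogen and C9 carries two. C6, O2 and N3 carry nothing else at all. Neither structure has a formal charge.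

How far a bond has come means the share that it has made of its change in Wiberg bond order between the path's two ends; energies are electronic, at B3LYP-D3(BJ)/def2-SVP, in the gas phase, counted from the minimum at the reactant end of the path.

The barrier comes to 9.8 kcal/mol, the reaction energy to -38.0 kcal/mol.

The saddle point in numbers: N3-C9 2.63 Å (bond order 0.12) and O2-C7 2.00 Å (bond order 0.35).

There the two forming and breaking bonds have come 35% of their way on the mean; in its class, 162 steps computed alike, the median is 38% and eight of ten lie between 34% and 41%: this step lies at the lower edge of that span.

Cut in two at their median reaction energy, -29.8 kcal/mol, these steps part so: the more downhill half has its saddle points at a median of 36%, the other half at 40%: in this class the bonds have come less far at the saddle points of the more downhill steps; this step is of the more downhill half.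

Three classes computed alike, in the order of their median reaction energies, each with that median and with the median of how far the bonds have come at its saddle points: a Diels-Alder reaction, 3,848 steps: -34.9 kcal/mol, 35%; this step's class, 162 steps: -29.8 kcal/mol, 38%; a loss of dihydrogen from a cyclohexa-1,4-diene to an arene, 45 steps: -3.4 kcal/mol, 47%. For steps of this kind the more reliable ωB97M-V/def2-TZVP puts the reaction energy about 6 kcal/mol higher than B3LYP-D3(BJ)/def2-SVP does, which would make it about -32 kcal/mol for this step. ωB97M-V/def2-TZVP also gives this step a barrier of 16.1 kcal/mol. At ωB97M-V/def2-TZVP the median reaction energy for this step's class would be about -24 kcal/mol in place of -29.8 kcal/mol.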